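Start with what the drawing shows. In `O=[C:1]=[CH:8]Cl`, C1 carries a doubly bonded oxygen and is joined by a double bond to C8, and C8 carries the chlorine and one hydrogen. In `FC(F)[CH:9]=[O:7]`, C9 carries one hydrogen and the difluoromethyl group, and is doubly bonded to O7. The reaction written out is `O=[C:1]=[CH:8]Cl.FC(F)[CH:9]=[O:7]>>O=[C:1]1[C@@H:8](Cl)[C@@H:9](C(F)F)[O:7]1`. Two bonds form, C8-C9 and C1-O7. C8-C1 drops to a single bond, and C9-O7 drops to a single bond. The product as drawn has a four-membered ring.

What has to be known before any barrier for this step can be trusted? First, where the structures come from: the saddle point and the minima on both sides were optimised at B3LYP-D3(BJ)/def2-SVP, and every other level named here is a single-point energy on those geometries. Second, what a bare number stands for: unless something else is named, an energy here is an electronic energy at B3LYP-D3(BJ)/def2-SVP in the gas phase, and a barrier is counted from the separated molecules. That leaves two open questions. How far does the barrier of this one saddle point differ from level to level? And how high is it at each of them?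

Take the differences first, beginning with the level whose name opens like that of the geometry's own: going from B3LYP-D3(BJ)/def2-SVP to B3LYP/6-31G(d)//B3LYP-D3(BJ)/def2-SVP, in electronic energy in the gas phase, raises the barrier, counted from the separated molecules, by 5.2 kcal/mol. Next comes a different functional on a different basis set: going from B3LYP-D3(BJ)/def2-SVP to PBE0-D3(BJ)/def2-TZVP//B3LYP-D3(BJ)/def2-SVP, in electronic energy in the gas phase, moves the barrier, counted from the separated molecules, by 1.0 kcal/mol, which counts as about the same. Does a third functional leave the number in place? Here, going from B3LYP-D3(BJ)/def2-SVP to M06-2X/6-311+G(d,p)//B3LYP-D3(BJ)/def2-SVP, in electronic energy in the gas phase, raises the barrier, counted from the separated molecules, by 7.5 kcal/mol. The last functional comes with two basis sets. With the basis set of the geometry's own level, going from B3LYP-D3(BJ)/def2-SVP to ωB97X-D/def2-SVP//B3LYP-D3(BJ)/def2-SVP, in electronic energy in the gas phase, raises the barrier, counted from the separated molecules, by 4.7 kcal/mol. With the other basis set, going from B3LYP-D3(BJ)/def2-SVP to ωB97X-D/6-311+G(d,p)//B3LYP-D3(BJ)/def2-SVP, in electronic energy in the gas phase, raises the barrier, counted from the separated molecules, by 8.7 kcal/mol.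

A shift is only a difference, and a careful reader also wants the heights themselves. The reference is a barrier of 21.8 kcal/mol in electronic energy above the separated molecules at B3LYP-D3(BJ)/def2-SVP in the gas phase. In the same order, the saddle point carries a barrier of 27.0 kcal/mol in electronic energy above the separated molecules at B3LYP/6-31G(d)//B3LYP-D3(BJ)/def2-SVP in the gas phase. Then comes a barrier of 22.7 kcal/mol in electronic energy above the separated molecules at PBE0-D3(BJ)/def2-TZVP//B3LYP-D3(BJ)/def2-SVP in the gas phase, and after it a barrier of 29.2 kcal/mol in electronic energy above the separated molecules at M06-2X/6-311+G(d,p)//B3LYP-D3(BJ)/def2-SVP in the gas phase. The last two entries are a barrier of 26.5 kcal/mol in electronic energy above the separated molecules at ωB97X-D/def2-SVP//B3LYP-D3(BJ)/def2-SVP in the gas phase and a barrier of 30.5 kcal/mol in electronic energy above the separated molecules at ωB97X-D/6-311+G(d,p)//B3LYP-D3(BJ)/def2-SVP in the gas phase.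

One thing remains to ask: what energy separates the two ends of the step, the starting molecules and the ring product? The reference here is a reaction energy of -40.6 kcal/mol in electronic energy between the separate, relaxed molecules of the two sides at B3LYP-D3(BJ)/def2-SVP in the gas phase. Taking the levels in the same order, the calculation has a reaction energy of -36.6 kcal/mol in electronic energy between the separate, relaxed molecules of the two sides at B3LYP/6-31G(d)//B3LYP-D3(BJ)/def2-SVP in the gas phase. Next stands a reaction energy of -43.5 kcal/mol in electronic energy between the separate, relaxed molecules of the two sides at PBE0-D3(BJ)/def2-TZVP//B3LYP-D3(BJ)/def2-SVP in the gas phase, and then a reaction energy of -40.1 kcal/mol in electronic energy between the separate, relaxed molecules of the two sides at M06-2X/6-311+G(d,p)//B3LYP-D3(BJ)/def2-SVP in the gas phase. The two remaining entries are a reaction energy of -45.0 kcal/mol in electronic energy between the separate, relaxed molecules of the two sides at ωB97X-D/def2-SVP//B3LYP-D3(BJ)/def2-SVP in the gas phase and a reaction energy of -39.5 kcal/mol in electronic energy between the separate, relaxed molecules of the two sides at ωB97X-D/6-311+G(d,p)//B3LYP-D3(BJ)/def2-SVP in the gas phase.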